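In the reactant `CC(C)/[CH:6]=[S+:4]/[O-:9]`, C6 carries an isopropyl group and one hydrogen and is double-bonded to S4, which bears a formal positive charge. O9 is bonded to S4 and bears a formal negative charge. In the partner `[CH:7]#[C:8]c1ccco1`, C7 and C8 share a triple bond: C7 is the terminal carbon with one hydrogen, and C8 carries a furyl group. C6 and O9 are the two ends of the three-atom unit, and either end can meet either alkyne carbon. Two products can be drawn from the same starting structures, each a five-membered ring with S4 and O9 bonded to one another.

On the substituted carbon at carbon path, C6-C8 and O9-C7 form, as in `CC(C)/[CH:6]=[S+:4]/[O-:9].c1coc([C:8]#[CH:7])c1>>CC(C)[C@@H:6]1[S:4][O:9][CH:7]=[C:8]1c1ccco1`, and the product is `CC(C)[C@@H:6]1[S:4][O:9][CH:7]=[C:8]1c1ccco1`. Here the ring carbon holding the furyl group is bonded directly to C6, which holds the isopropyl group, and C7 with its hydrogen is bonded to O9. On the substituted carbon at oxygen path, C6-C7 and O9-C8 form, as in `CC(C)/[CH:6]=[S+:4]/[O-:9].c1coc([C:8]#[CH:7])c1>>CC(C)[C@H:6]1[S:4][O:9][C:8](c2ccco2)=[CH:7]1`, and the product is `CC(C)[C@@H:6]1[CH:7]=[C:8](c2ccco2)[O:9][S:4]1`. Here C8 with the furyl group is bonded to O9, and C7 with its hydrogen is bonded to C6. In both products C6-S4 drops to a single bond, and the bond between C7 and C8 drops to a double bond.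

The forecaster reasoned that the furyl group on C8 would polarise the triple bond and leave the larger frontier coefficient on C7. It reasoned that C7 would engage C6 and that C8 would be left to bond to O9. The forecaster thought that the furyl group should also stabilise partial positive character building up at C8. The forecaster argued that pairing C8 with C6 would bring the furyl and isopropyl groups across one forming bond, whereas pairing C7 with C6 would set only a hydrogen opposite the isopropyl group. The forecaster expected that the substituted carbon at oxygen path would have the lower barrier.

The level is ωB97M-V/def2-TZVP//B3LYP-D3(BJ)/def2-SVP in the gas phase and the energies are given in electronic energy, unless something else is named; a barrier is counted from the separated molecules. Concerning the two barriers, the blind forecast that the substituted carbon at oxygen path would have the lower barrier does not hold: the barrier in electronic energy above the separated molecules at ωB97M-V/def2-TZVP//B3LYP-D3(BJ)/def2-SVP in the gas phase on the substituted carbon at oxygen path, 20.9 kcal/mol, and that on the substituted carbon at carbon path, 21.6 kcal/mol, are about the same.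

The next question is what the two saddle points look like, and each has the reacting atoms in a ring of five atoms. Bond orders are Wiberg bond orders in the IAO basis, at B3LYP-D3(BJ)/def2-SVP. The substituted carbon at oxygen path has lengths of 2.05 Å for C6-C7 and 2.72 Å for O9-C8 at the transition state of the substituted carbon at oxygen path. At the transition state of the substituted carbon at oxygen path, C6-C7 is further along than O9-C8. The substituted carbon at carbon path has lengths of 2.41 Å for C6-C8 and 1.98 Å for O9-C7 at the transition state of the substituted carbon at carbon path.

How far have the forming bonds come at each saddle point? The transition state is early in both paths. Set side by side, the mean share of their change in bond order that the two forming bonds have made at the transition state of the substituted carbon at oxygen path, 27%, and that at the transition state of the substituted carbon at carbon path, 30%, are about the same. The balance between the two forming bonds is a separate question, and here the calculation gives a contrast: the synchronicity at the transition state of the substituted carbon at carbon path, 0.91, is larger than that at the transition state of the substituted carbon at oxygen path, 0.48.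

What of the two ring products themselves? They contain the same atoms and differ in the placing of the furyl group within the ring. For these two products, the reaction energy in electronic energy between the separate, relaxed molecules of the two sides at ωB97M-V/def2-TZVP//B3LYP-D3(BJ)/def2-SVP in the gas phase on the substituted carbon at oxygen path, -55.5 kcal/mol, and that on the substituted carbon at carbon path, -55.4 kcal/mol, are about the same.

The gap between the two barriers can now be stated. The barrier in electronic energy above the separated molecules at ωB97M-V/def2-TZVP//B3LYP-D3(BJ)/def2-SVP in the gas phase of the substituted carbon at carbon path and that of the substituted carbon at oxygen path lie 0.7 kcal/mol apart, which counts as about the same. The substituted carbon at oxygen path and the substituted carbon at carbon path lie too close to name a winner. For the same two saddle points, the barrier in electronic energy above the separated molecules at B3LYP-D3(BJ)/def2-SVP in the gas phase on the substituted carbon at oxygen path, 9.4 kcal/mol, and that on the substituted carbon at carbon path, 10.1 kcal/mol, are about the same.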